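Which bonds change, and between which atoms, in `C[c:3]1[n:7][cH:6][cH:11][n:9][n:8]1.C[C:5](C)=[CH2:4]>>C[C@:3]12[N:7]=[CH:6][C@H:11]([N:9]=[N:8]1)[C:5](C)(C)[CH2:4]2`? The step drawn here, read from left to right, is a Diels-Alder reaction of an azine with an alkene.

Two bonds have to be made, C3-C4 and C11-C5, and seven further bonds stay in place and change their order. C3-C4 forms between the ring carbon C3 and the methylene end of the alkene. C11-C5 forms between the ring carbon C11 and the substituted carbon of the alkene.

The azine `C[c:3]1[n:7][cH:6][cH:11][n:9][n:8]1` is a triazine, a six-membered ring of three carbons and three nitrogens. Going round it from C3, the ring atoms are N7, C6, C11, N9 and N8, and N8 closes back onto C3. C3 bears a methyl group and stands between N7 and N8. C6 and C11 each bear one hydrogen. The alkene `[CH2:4]=[C:5](C)C` is isobutene: C4 is a methylene end with two hydrogens, and C5 bears two methyl groups.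

In the ring, C3-N8 drops to a single bond, C3-N7 drops to a single bond, N9-C11 drops to a single bond, and C6-C11 drops to a single bond. N8-N9 rises to a double bond, and N7-C6 rises to a double bond. In the alkene, C4-C5 drops to a single bond.

New in the product `C[C:5]1(C)[CH2:4][C@@:3]2(C)[N:7]=[CH:6][C@@H:11]1[N:9]=[N:8]2` is the two-carbon bridge from C3 through C4 and C5 to C11, which makes a bicycle with C3 and C11 as bridgeheads and three two-atom bridges. C3 now bears its methyl group, N7, N8 and C4, and C11 bears its hydrogen, C6, N9 and C5.

Barriers from the separated molecules, in electronic energy, in the gas phase, on geometries optimised at B3LYP-D3(BJ)/def2-SVP. +0.3 kcal/mol: by so much this step's barrier moves from M06-2X/def2-TZVP, 20.6 kcal/mol, to ωB97M-V/def2-TZVP, 20.9 kcal/mol. That move has a median of +0.3 kcal/mol in its class (221 steps computed alike) and runs from -0.1 kcal/mol to +0.6 kcal/mol in eight of ten: this step lies inside that span. The class's median move, +0.3 kcal/mol, is small: what counts on a next step of this class computed alike is the allowance: the barrier at M06-2X/def2-TZVP with the median added came within 0.4 kcal/mol of the barrier at ωB97M-V/def2-TZVP in eight of ten or more of these steps. On this step itself 20.6 kcal/mol with the median added gives 20.9 kcal/mol, 0.0 kcal/mol from the 20.9 kcal/mol at ωB97M-V/def2-TZVP: within that allowance.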